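The bonds to be made and broken stand in the labels of `C[C:8]#[N+:1][O-:4].CO/[CH:6]=[CH:5]/C=O>>CO[C@H:6]1[O:4][N:1]=[C:8](C)[C@@H:5]1C=O`: C8-C5 and O4-C6 form, and no bond breaks outright. What changes besides those two is bond order. In the nitrile oxide `C[C:8]#[N+:1][O-:4]`, C8 carries a methyl group and is triply bonded to N1, which is bonded to O4. N1 bears a formal positive charge and O4 a formal negative one. In the alkene `CO/[CH:6]=[CH:5]/C=O`, C6 carries a methoxy group, C5 carries an aldehyde group, and the double bond C5-C6 is drawn trans. The three atoms C8, N1 and O4 and the two atoms C5 and C6 are the ones that react. C8 bonds to C5, the carbon with the aldehyde group, and O4 bonds to C6, the carbon with the methoxy group. Read across the arrow, C8-N1 drops to a double bond and C5-C6 drops to a single bond. N1-O4 is drawn as a single bond on both sides of the arrow. The product `CO[C@H:6]1[O:4][N:1]=[C:8](C)[C@@H:5]1C=O` is a five-membered ring of C6, O4, N1, C8 and C5. The methyl group stays on C8, the aldehyde group on C5 and the methoxy group on C6. C5 and C6 each keep one hydrogen and are drawn as stereocentres. The drawn product carries neither formal charge. The calculation treats all of this as one step: at the saddle point the five reacting atoms form a ring, and the aldehyde's carbonyl group is s-trans to the reacting double bond C5-C6.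

No structure was relaxed in a solvent: each number there rests on single points at the gas-phase geometries and is set against the gas phase; energies are electronic, at B3LYP-D3(BJ)/def2-SVP, the barrier counted from the complex of the two partners; 0.5 kcal/mol or less counts as about the same. For this cycloaddition the calculation finds a barrier of 15.3 kcal/mol in the gas phase. The conductor-like model leaves the barrier unchanged to the tenth of a kcal/mol in acetonitrile and leaves it unchanged to the tenth of a kcal/mol in toluene: both count as about the same as in the gas phase. SMD raises the barrier by 0.2 kcal/mol in acetonitrile and raises it by 0.5 kcal/mol in toluene: both count as about the same as in the gas phase. Which of the two continuum models is used, the conductor-like one or SMD, moves the barrier by no more than 0.5 kcal/mol for either solvent. The charges are IAO charges. The labelled atoms are the nitrile carbon C8, its nitrogen N1 and its oxygen O4 in the nitrile oxide and the alkene carbons C5 and C6; C8-C5 and O4-C6 are the new bonds, C8-N1 drops to a double bond, C5-C6 drops to a single bond, and N1-O4 is drawn single on both sides. Signs aside, the labelled atoms bear about as much charge at the transition state as at the reactant end of the path. Take 100 steps computed alike whose labelled atoms bear about as much charge, signs aside, at the transition state: acetonitrile in the conductor-like model lowers the barrier in 48 of them, leaves it about the same in 35 and raises it in 17; this step is among the 35 with about the same barrier; in SMD acetonitrile leaves this step's barrier about the same.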